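`CN(C)[C@@H:5](CNC(=O)c1cc2ccccc2s1)[CH:7]1[CH2:1][CH2:6][CH2:2][CH2:3][CH2:4]1` is the molecule you asked about, and your question was what its ring does. OrbMol v2 (a neural network potential) supplied the coordinates and energies. Begin at the far end, with the benzothiophene, a benzene ring fused to a thiophene ring. The thiophene carbon next to sulfur carries an amide carbonyl, and the amide nitrogen leads through a methylene group to C5. C5 holds a dimethylamino group and a hydrogen, and its last bond goes to C7. C7 belongs to the saturated carbon ring C7-C1-C6-C2-C3-C4. C1 and C4 flank C7, C2 sits across the ring from it, and every ring atom except C7 is a plain methylene group. The whole branch at C7, with the dimethylamino group beside the ring, hangs from that single bond. What happens here is a cyclohexane ring leaving its chair. The drawing leaves several things open. Which chair does the ring start from, and is that chair the lower of the pair? What shape does the ring reach? How much energy does the step take, and where does it end? The chair is the one in which C5 on C7 is axial. Whether this chair is the lower of the two was not computed. A chair stands at the start and a twist-boat at the end. The potential imitates ωB97M-V in def2-TZVPD. Follow the ring through the step: the total pucker of the ring is 0.57 Å in the chair, 0.59 Å in the transition state and 0.75 Å in the twist-boat. Now turn to the energies. Counting starts at the starting minimum, with gas-phase electronic energy. The ring crosses a 9.6 kcal/mol barrier. The barrier is that of one initial conformer. The step ends 6.9 kcal/mol above its start. That leaves 2.7 kcal/mol for the reverse step. Other ways out of this chair, and the other chair, were not computed.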